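In `N[C:8](N)([NH2:3])[CH3:7]` the carbon C8 bears four groups: two amino groups, the methyl carbon C7 and the nitrogen N3, which carries H3. In `C=N[CH:4]=[CH2:6]` the carbon C4 is joined to the imine nitrogen and, by a double bond, to the methylene end C6. The two groups that leave, H3 and C7, stand on neighbouring atoms, N3 and C8; the two atoms that receive them, C6 and C4, are neighbours as well. The whole step is written `C=N[CH:4]=[CH2:6].N[C:8](N)([NH2:3])[CH3:7]>>N[C:8](N)=[NH:3].C=N[CH:4]([CH3:6])[CH3:7]`.

Two bonds form, H3-C6 and C7-C4, and two break, N3-H3 and C8-C7. In the same step C8-N3 rises to a double bond and C4-C6 drops to a single bond. In `C=N[CH:4]([CH3:6])[CH3:7]` the carbon C4 bears two methyl groups, C6 and C7, and in `[NH:3]=[C:8](N)N` the carbon C8 bears three nitrogens, N3 among them.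

At the saddle point the reacting atoms, N3, H3, C6, C4, C7 and C8, form a ring of six atoms. That saddle point and the minima on both sides were optimised at B3LYP-D3(BJ)/def2-SVP. Every other level in this discussion is a single point on those structures. What does going to each of the other levels do to the barrier? How high is the barrier at each level, and what is the reaction energy?

What follows is electronic energy at B3LYP-D3(BJ)/def2-SVP in the gas phase wherever nothing else is named, with each barrier counted from the separated molecules. Take the dispersion term first: at B3LYP-D3(BJ)/def2-SVP, in electronic energy, the D3(BJ) dispersion term lowers the barrier, counted from the separated molecules, by 7.8 kcal/mol. Two further single points remain to be set beside the level of the geometry. For the first of them, set against B3LYP-D3(BJ)/def2-SVP, M06-2X/def2-TZVP//B3LYP-D3(BJ)/def2-SVP raises the barrier, counted from the separated molecules, by 14.4 kcal/mol, both in electronic energy in the gas phase. For the second, set against B3LYP-D3(BJ)/def2-SVP, ωB97M-V/def2-TZVP//B3LYP-D3(BJ)/def2-SVP raises the barrier, counted from the separated molecules, by 14.4 kcal/mol, both in electronic energy in the gas phase.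

The barriers themselves come next, in the same order. On the optimised structures, the exchange of hydrogen and methyl faces a 58.8 kcal/mol barrier in electronic energy above the separated molecules at B3LYP-D3(BJ)/def2-SVP in the gas phase. The calculation then gives a 66.5 kcal/mol barrier in electronic energy above the separated molecules at B3LYP/def2-SVP//B3LYP-D3(BJ)/def2-SVP in the gas phase. The same saddle point carries a 73.1 kcal/mol barrier in electronic energy above the separated molecules at M06-2X/def2-TZVP//B3LYP-D3(BJ)/def2-SVP in the gas phase. The last of the single points yields a 73.2 kcal/mol barrier in electronic energy above the separated molecules at ωB97M-V/def2-TZVP//B3LYP-D3(BJ)/def2-SVP in the gas phase.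

Beyond the saddle point lie the two products as separate molecules. For the change from the two reactants to these products, the calculation finds a -21.2 kcal/mol reaction energy in electronic energy between the separate, relaxed molecules of the two sides at B3LYP-D3(BJ)/def2-SVP in the gas phase. Next in the order of levels stands a -21.7 kcal/mol reaction energy in electronic energy between the separate, relaxed molecules of the two sides at B3LYP/def2-SVP//B3LYP-D3(BJ)/def2-SVP in the gas phase. The same two sides are separated by a -19.7 kcal/mol reaction energy in electronic energy between the separate, relaxed molecules of the two sides at M06-2X/def2-TZVP//B3LYP-D3(BJ)/def2-SVP in the gas phase. Last in that order comes a -20.4 kcal/mol reaction energy in electronic energy between the separate, relaxed molecules of the two sides at ωB97M-V/def2-TZVP//B3LYP-D3(BJ)/def2-SVP in the gas phase.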